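`C[C:4](=[O:7])[C:1](C)(O)[O:8]N`

Start with what the drawing shows. C4 is a ketone carbon: it bears a methyl group and a double bond to O7. Joined directly to it is C1, a carbon with four single bonds: one to C4, one to a methyl group, one to a hydroxyl group and one to O8, and O8 in turn carries an amino group. The step as drawn is `C[C:4](=[O:7])[C:1](C)(O)[O:8]N>>C[C:4]1([O:8]N)[O:7][C:1]1(C)O`. A class here gathers steps in which the same bonds change; in this step two carbon-oxygen bonds form, a carbon-oxygen bond breaks and a carbon-oxygen double bond becomes a single bond; its fellow members are steps that start from one molecule, from two public data sets, recomputed here. Membership goes by the changing bonds and by which of them share an atom, not by what else the molecule bears; the largest member has 10 non-hydrogen atoms. The reactant is a single open-chain molecule, and the whole change takes place inside it. O8 moves from one carbon to its neighbour: the C1-O8 bond breaks and the C4-O8 bond forms. O7 reaches across the other way: the C1-O7 bond forms, and C4-O7 drops to a single bond. At the saddle point, the reacting atoms C1, O7, C4 and O8 form a ring of four atoms. What is new in the product is a three-membered ring of C1, C4 and O7, with O7 bridging the two carbons. C4 now bears a methyl group and O8 with its amino group, and C1 bears a methyl group and the hydroxyl group. On geometries from B3LYP-D3(BJ)/def2-SVP throughout: electronic energies in the gas phase, with barriers from the minimum at the reactant end of the path. 61.9 kcal/mol at M06-2X/def2-TZVP, 59.3 kcal/mol at ωB97M-V/def2-TZVP: this step's barrier moves by -2.6 kcal/mol between the two. Eight of ten of the 72 steps of its class computed alike show a move between -3.9 kcal/mol and -2.4 kcal/mol, with a median of -3.0 kcal/mol: this step lies inside that span. The barrier at ωB97M-V/def2-TZVP of a next step computed alike is estimated by its barrier at M06-2X/def2-TZVP with the class's median added, give or take 0.9 kcal/mol: it held in eight of ten or more of these steps. If nothing is added, this step's barrier at M06-2X/def2-TZVP is 2.6 kcal/mol off the one at ωB97M-V/def2-TZVP; the sum with the median, 58.9 kcal/mol, is 0.4 kcal/mol off, within the allowance. This step is itself among the 72 steps counted.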